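I begin with the drawing. Here is the step: `O=[S@@:3]1[O:6][CH2:8][CH:9]=[CH:5][C@@H:4]1c1c(F)c(F)c(F)c(F)c1F>>O=[S:3]=[O:6].Fc1c(F)c(F)c(/[CH:4]=[CH:5]/[CH:9]=[CH2:8])c(F)c1F`. A pentafluorophenyl group sits on C4, and C4 is bonded to S3. S3 carries an oxygen outside the ring and is bonded to O6. O6 is bonded to the methylene carbon C8. C9 and C5 are the alkene carbons of the six-membered ring. Two bonds break: C4-S3 and C8-O6. C4-C5 rises to a double bond, and so does C9-C8. C5-C9 drops to a single bond. O6-S3 gains double-bond character.

The step drawn here, read from left to right, is a retro-hetero-Diels-Alder loss of sulfur dioxide from a sultine to a diene.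

How hard should that be? The forecaster reasoned that C4-S3 and C8-O6 would break in one concerted pericyclic event. It reasoned that the pentafluorophenyl group would weaken C4-S3. The forecaster judged this ring to be thermally fragile. And the energy of the two sides? The forecaster argued that a strong sulfur-oxygen double bond in sulfur dioxide and an extended conjugated system would compensate for the two lost bonds. The forecaster thought that conjugation with the new diene would stabilize the product. It expected a slightly uphill electronic balance.

Now I need a number. Barriers are counted from the reactant at its lowest located minimum; unless something else is named they are given in electronic energy, in the gas phase, at ωB97M-V/def2-TZVP//B3LYP-D3(BJ)/def2-SVP. The calculation gives a barrier of 23.8 kcal/mol in electronic energy above the reactant at its lowest located minimum at ωB97M-V/def2-TZVP//B3LYP-D3(BJ)/def2-SVP in the gas phase. The blind forecast of 25.0 kcal/mol for the barrier in electronic energy above the reactant at its lowest located minimum at ωB97M-V/def2-TZVP//B3LYP-D3(BJ)/def2-SVP in the gas phase came out 1.2 kcal/mol too high, which counts as a hit.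

I change the kind of energy, one kind at a time. Zero-point energy comes in, and I have a barrier of 22.1 kcal/mol in electronic energy with zero-point energy above the reactant at its lowest located minimum at ωB97M-V/def2-TZVP//B3LYP-D3(BJ)/def2-SVP in the gas phase. With the thermal terms I reach a barrier of 22.3 kcal/mol in enthalpy above the reactant at its lowest located minimum at ωB97M-V/def2-TZVP//B3LYP-D3(BJ)/def2-SVP in the gas phase. The entropy term then brings a barrier of 21.2 kcal/mol in free energy (harmonic, 1 atm) above the reactant at its lowest located minimum at ωB97M-V/def2-TZVP//B3LYP-D3(BJ)/def2-SVP in the gas phase.

The treatment after Grimme places each vibration's entropy between that of a harmonic oscillator and that of a free rotor, closer to the rotor the softer the vibration, while zero-point energy and enthalpy stay harmonic. That treatment yields a barrier of 21.5 kcal/mol in free energy (low modes after Grimme, 1 atm) above the reactant at its lowest located minimum at ωB97M-V/def2-TZVP//B3LYP-D3(BJ)/def2-SVP in the gas phase.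

The standard state is next. I note a barrier of 21.2 kcal/mol in free energy (harmonic, 1 M) above the reactant at its lowest located minimum at ωB97M-V/def2-TZVP//B3LYP-D3(BJ)/def2-SVP in the gas phase.

Now I keep the geometries and swap the method. On the geometries optimised at B3LYP-D3(BJ)/def2-SVP, the saddle point's and those of the minima on both sides, the barrier in electronic energy above the reactant at its lowest located minimum in the gas phase comes to 17.3 kcal/mol at B3LYP-D3(BJ)/def2-SVP, 27.0 kcal/mol at M06-2X/6-31G(d), 22.8 kcal/mol at PBE0-D3(BJ)/def2-SVP, 19.1 kcal/mol at PBE0-D3(BJ)/def2-TZVP and 23.8 kcal/mol at ωB97M-V/def2-TZVP. I take one shift by itself. Set against B3LYP-D3(BJ)/def2-SVP, M06-2X/6-31G(d)//B3LYP-D3(BJ)/def2-SVP raises the barrier, counted from the reactant at its lowest located minimum, by 9.7 kcal/mol, both in electronic energy in the gas phase.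

Solvent comes last. First, going from the gas phase to a conductor-like polarizable continuum model of toluene at B3LYP-D3(BJ)/def2-SVP, in electronic energy, moves the barrier, counted from the reactant at its lowest located minimum, by 0.0 kcal/mol, which counts as about the same. Then, going from the gas phase to a conductor-like polarizable continuum model of acetonitrile at B3LYP-D3(BJ)/def2-SVP, in electronic energy, moves the barrier, counted from the reactant at its lowest located minimum, by 0.1 kcal/mol, which counts as about the same.

Where does the step lead? I find a 3.1 kcal/mol reaction energy in electronic energy between the minima at the two ends of the path at ωB97M-V/def2-TZVP//B3LYP-D3(BJ)/def2-SVP in the gas phase. The products give a 4.2 kcal/mol reaction energy in electronic energy between the separate, relaxed molecules of the two sides at ωB97M-V/def2-TZVP//B3LYP-D3(BJ)/def2-SVP in the gas phase. The blind forecast of 3.0 kcal/mol for the reaction energy in electronic energy between the separate, relaxed molecules of the two sides at ωB97M-V/def2-TZVP//B3LYP-D3(BJ)/def2-SVP in the gas phase came out 1.2 kcal/mol too low, which counts as a hit.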